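Start at the reactant end of the path, before any bond has started to change, and look at the one molecule that stands there. The whole step, with its reacting atoms labelled, is drawn as `N#Cc1ccc(/[CH:4]=[CH:8]/[CH2:6][N:3]=[N+:2]=[N-:9])cc1>>N#Cc1ccc([C@H:4]([CH:8]=[CH2:6])[N:9]=[N+:2]=[N-:3])cc1`. The step drawn here, read from left to right, is a [3,3]-sigmatropic shift of an allylic azide (Winstein rearrangement).

One molecule stands on the left and one on the right, with the same atoms, so nothing comes in and nothing leaves. The left-hand structure is a benzene ring with two groups opposite each other. One is a cyano group, and it stays untouched on both sides of the arrow. The other is a chain of three carbons. C4 is the chain carbon joined to the ring; it bears one hydrogen and is double-bonded to C8, and that double bond is drawn trans. C8 bears one hydrogen and is joined to C6, a methylene carbon. C6 carries the azide group through N3. The three nitrogens run N3, N2, N9: N3 is bonded to C6, N2 in the middle holds the formal plus charge, and N9 at the free end holds the formal minus charge.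

Now follow the atoms across the arrow. N9-C4 forms: the free end of the azide group becomes attached to the ring-bearing carbon at the other end of the chain. N3-C6 breaks, and the methylene carbon lets go of the nitrogen chain. C6-C8 rises to a double bond and C8-C4 drops to a single bond, so C8 and C6 end up as a vinyl group. One bond forms and one breaks. N2 stays the middle nitrogen, while the ends swap roles: N9 now sits on carbon, and N3 is the free end with the formal minus charge. Both nitrogen-nitrogen bonds are drawn double on the two sides of the arrow.

What does the step bear at its reacting atoms? C4 keeps its hydrogen and its bond to the ring, and the ring carries the cyano group opposite C4. In the product C4 is a stereocentre, drawn with one configuration, holding hydrogen, the ring, the vinyl group and the azide group. C8 carries one hydrogen on both sides, and C6 carries two.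

Energies are electronic, at B3LYP-D3(BJ)/def2-SVP in the gas phase, counted from the minimum at the reactant end of the path; how far a bond has come means the share made of its change in Wiberg bond order between the path's two ends. 25.9 kcal/mol is the barrier, +4.3 kcal/mol the reaction energy. The saddle point in numbers: N9-C4 2.12 Å (bond order 0.35) and N3-C6 2.24 Å (bond order 0.28). There the two forming and breaking bonds have come 54% of their way on the mean; in its class, 47 steps computed alike, the median is 53% and eight of ten lie between 50% and 54%: this step lies at the upper edge of that span, within a point of its end. Cut in two at their median reaction energy, +3.7 kcal/mol, these steps part so: the less uphill half has its saddle points at a median of 50%, the other half at 54%: in this class the bonds have come less far at the saddle points of the less uphill steps; this step is of the more uphill half. Its class beside two others computed alike, in the order of their median reaction energies; each gives that median and the median of how far the bonds have come at the saddle points: a 1,3-dipolar cycloaddition of a nitrile oxide to an alkyne, 129 steps: -76.2 kcal/mol, 18%; a 1,3-dipolar cycloaddition of a diazo compound to an imine, 53 steps: -14.6 kcal/mol, 37%; this step's class, 47 steps: +3.7 kcal/mol, 53%. In 0 of every 100 steps of this step's class the bond that stands in N9-C4's place is further along at the saddle point than the one in N3-C6's, in 94 the other way round; in 6 the two are level or no call can be made; in this step N3-C6 is the further along. Within 3 points of the median of this step's class: there lie eight of ten or more of its steps, and so much a next step of the class has to allow for; less far the less uphill that next step is.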